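`CC(=O)/[CH:3]=[CH:2]/[CH:9]=[CH2:4].C/[N:7]=[CH:1]/C1CC1`

Notes on one swap: the group on C1 of the imine partner. In one member it is cyclopropyl, `C/[N:7]=[CH:1]/C1CC1`; in the other it is 3-furyl, `C/[N:7]=[CH:1]/c1ccoc1`. Everything else stays put: the same diene, `CC(=O)/[CH:3]=[CH:2]/[CH:9]=[CH2:4]`, and the same methyl group on N7. The cyclopropyl reaction as drawn is `CC(=O)/[CH:3]=[CH:2]/[CH:9]=[CH2:4].C/[N:7]=[CH:1]/C1CC1>>CC(=O)[C@H:3]1[CH:2]=[CH:9][CH2:4][C@@H:1](C2CC2)[N:7]1C`, and the 3-furyl one ends at `CC(=O)[C@@H:3]1[CH:2]=[CH:9][CH2:4][C@H:1](c2ccoc2)[N:7]1C`.

Reading the drawing: two bonds form, C4-C1 and C3-N7, and they close a six-membered ring of N7, C3, C2, C9, C4 and C1. C9-C2 rises to a double bond, and C4-C9, C2-C3 and C1-N7 each drop to a single bond. The varied group stands directly on C1, an atom that gains a bond. Its own atoms stay outside the new ring.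

Open questions. How high is the barrier with each group? How long are the two new bonds at each transition state, and how evenly do they come along? Where does each step end?

Convention for everything below: unless something else is named, barriers are counted from the separated molecules and given in electronic energy, in the gas phase, at ωB97M-V/def2-TZVP//B3LYP-D3(BJ)/def2-SVP. In the calculation, from the cyclopropyl member to the 3-furyl member the barrier in electronic energy above the separated molecules at ωB97M-V/def2-TZVP//B3LYP-D3(BJ)/def2-SVP in the gas phase goes down by 1.5 kcal/mol, from 26.7 kcal/mol to 25.2 kcal/mol.

Now the two transition states. The cyclopropyl member's is endo, with the acetyl carbonyl s-trans to the C2-C3 double bond and the reacting atoms in a ring of six; the 3-furyl member's is endo, also with that carbonyl s-trans and a ring of six. Start at C1, where the group sits: how long is C4-C1 in each member, and what charges do the reacting atoms carry? A note for reading those: bond orders are Wiberg bond orders in the IAO basis and charges are IAO charges, at B3LYP-D3(BJ)/def2-SVP. Set side by side, the two members are about the same in the C4-C1 distance, the charge on C4, the charge on C3, the charge on C1 and the charge on N7, all at the transition state.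

The other new bond starts at N7, the neighbour of C1. What about C3-N7? C3-N7 at the transition state of the cyclopropyl member, 2.07 Å, is longer than that bond at the transition state of the 3-furyl member, 2.01 Å.

Within each member, how do the two new bonds compare? At the transition state of the cyclopropyl member, C4-C1 and C3-N7 are about equally far along, and C3-N7 and C4-C1 are about equally far along at the transition state of the 3-furyl member. Along the path, the transition state is central in both members.

For where the step ends, the reaction energy in electronic energy between the separate, relaxed molecules of the two sides at ωB97M-V/def2-TZVP//B3LYP-D3(BJ)/def2-SVP in the gas phase for the cyclopropyl member, -29.2 kcal/mol, is higher than that for the 3-furyl member, -30.3 kcal/mol.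

A second barrier comparison: the barrier in electronic energy above the separated molecules at B3LYP-D3(BJ)/def2-SVP in the gas phase for the cyclopropyl member, 21.3 kcal/mol, is higher than that for the 3-furyl member, 20.2 kcal/mol.

And the C3-N7 distance at the transition state, does it go along with the barrier in this pair?

In this pair the lower barrier in electronic energy above the separated molecules at ωB97M-V/def2-TZVP//B3LYP-D3(BJ)/def2-SVP in the gas phase goes with the shorter C3-N7 distance at the transition state.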